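To make and to break in `c1cc(C/[C:6](=[O+:2]/[O-:5])[CH2:3]c2ccncc2)ccn1>>c1cc(C/[C:6]([O:2][OH:5])=[CH:3]/c2ccncc2)ccn1`: H3-O5 forms, H3-C3 breaks. As drawn, from left to right, this step is a 1,4-shift of a hydrogen from the syn alkyl group of a carbonyl oxide to its end oxygen. The reactant is a carbonyl oxide: C6 is double-bonded to O2, and O2 is singly bonded to O5. As drawn, O2 carries a formal plus charge and O5 a formal minus charge, and the molecule as a whole is neutral. C6 has two further neighbours, both methylene carbons, and each of these bears a pyridine ring through the ring carbon opposite the ring nitrogen. The two groups on C6 are alike in constitution, and the labels single out C3 as the carbon that gives up a hydrogen. C3 bears H3, a second hydrogen, its pyridine ring and C6. H3 and O5 are the two ends of the chain H3, C3, C6, O2, O5. The product is a hydroperoxide on a carbon-carbon double bond: the former H3 is now bonded to O5, C6-O2 drops to a single bond and C3-C6 rises to a double bond. Neither O2 nor O5 carries a formal charge in it. C3 now bears one hydrogen beside its pyridine ring. Measured from the reactant at its lowest located minimum, the two barriers share one level, B3LYP-D3(BJ)/def2-SVP, which also gave geometries and harmonic frequencies; the gas counts as ideal, 1 atm, 298.15 K; in this class one molecule passes through the saddle point. A Gibbs free energy of activation adds to the electronic barrier the changes in zero-point energy, thermal enthalpy and, times minus the temperature, entropy. In electronic energy the barrier is 18.7 kcal/mol, in free energy 15.2 kcal/mol: this step's correction comes to -3.5 kcal/mol. Taken alone the entropy term amounts to -0.8 kcal/mol; with one molecule, translation is kept and rotation nearly so, and what changes is vibration. -2.5 kcal/mol is the median correction over 52 of the class's steps, and -3.5 kcal/mol to -2.1 kcal/mol holds four in five of them; the step told here lies at the lower end of that range. On a further step of the class take 2.5 kcal/mol off the electronic barrier and keep a margin of 1.0 kcal/mol: that held in at least four of five counted steps. Applied here the rule yields 16.2 kcal/mol, the calculation 15.2 kcal/mol; that leaves 1.0 kcal/mol, which is inside the margin.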